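`C=C/[CH:6]=[C:7](N(C)C(C)=O)\[CH:8]=[CH:5]/[CH3:3]`

The reactant is an open carbon chain that runs C3, C5, C8, C7, C6. C3 is a methyl carbon holding H3, and its neighbour C5 stands in a double bond to C8. At the other end, C6 carries a vinyl group and stands in a double bond to C7. C7 bears an amide nitrogen that also holds a methyl group and an acetyl group, so the nitrogen stands next to C6. C8, between C5 and C7, carries one hydrogen and no further group.

The step as drawn is `C=C/[CH:6]=[C:7](N(C)C(C)=O)\[CH:8]=[CH:5]/[CH3:3]>>C=C[CH2:6]/[C:7](N(C)C(C)=O)=[CH:8]\[CH:5]=[CH2:3]`. As drawn, from left to right, this step is a [1,5]-sigmatropic hydrogen shift. H3-C3 breaks and H3-C6 forms. Along the chain, C3-C5 rises to a double bond, C8-C7 rises to a double bond, C5-C8 drops to a single bond and C7-C6 drops to a single bond. In the product, C3 is a terminal methylene, C6 is a methylene between the vinyl group and C7, and the amide nitrogen stays on C7.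

The saddle point and the minima on both sides were optimised at B3LYP-D3(BJ)/def2-SVP; PBE0-D3(BJ)/def2-SVP and PBE0-D3(BJ)/def2-TZVP enter as single points on those structures. What does each of these two levels do to the barrier of this step, and how high does the saddle point then stand? For the energies that now come, unless something else is named, barriers are counted from the reactant at its lowest located minimum and given in electronic energy, in the gas phase, at B3LYP-D3(BJ)/def2-SVP.

With the basis set kept, in electronic energy in the gas phase, the change from B3LYP-D3(BJ)/def2-SVP to PBE0-D3(BJ)/def2-SVP//B3LYP-D3(BJ)/def2-SVP lowers the barrier, counted from the reactant at its lowest located minimum, by 2.1 kcal/mol. With the basis set changed as well, in electronic energy in the gas phase, the change from B3LYP-D3(BJ)/def2-SVP to PBE0-D3(BJ)/def2-TZVP//B3LYP-D3(BJ)/def2-SVP lowers the barrier, counted from the reactant at its lowest located minimum, by 1.2 kcal/mol.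

The barriers themselves come in the same order of levels. Keeping the structures of the saddle point and of the minima on both sides as B3LYP-D3(BJ)/def2-SVP gave them, the barrier in electronic energy above the reactant at its lowest located minimum in the gas phase is 37.0 kcal/mol at B3LYP-D3(BJ)/def2-SVP, 34.9 kcal/mol at PBE0-D3(BJ)/def2-SVP and 35.8 kcal/mol at PBE0-D3(BJ)/def2-TZVP.

Now the two ends of the step. The reactant and the product are linked by a reaction energy that comes to 5.9 kcal/mol in electronic energy between the reactant and the product, each at its lowest located minimum at B3LYP-D3(BJ)/def2-SVP in the gas phase. Next comes a reaction energy that comes to 5.8 kcal/mol in electronic energy between the reactant and the product, each at its lowest located minimum at PBE0-D3(BJ)/def2-SVP//B3LYP-D3(BJ)/def2-SVP in the gas phase. The last single point yields a reaction energy that comes to 5.3 kcal/mol in electronic energy between the reactant and the product, each at its lowest located minimum at PBE0-D3(BJ)/def2-TZVP//B3LYP-D3(BJ)/def2-SVP in the gas phase.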